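Here is today's step: `[CH:4]#[N+:9][NH-:6].C/[CH:5]=[CH:8]\CC#N>>C[C@H:5]1[NH:6][N:9]=[CH:4][C@H:8]1CC#N`. What has to be made, and what has to be broken? Two bonds have to be made, C4-C8 and N6-C5. Nothing breaks outright: C8-C5 drops to a single bond and C4-N9 drops to a double bond. Look at the three-atom chain C4, N9, N6. Its two ends each reach for one carbon of the alkene, and C5 carries the methyl group while C8 carries the chain with the cyano group. You can also see the formal plus on N9 and the formal minus on N6, and both are gone in the drawn product. The step drawn here, read from left to right, is a 1,3-dipolar cycloaddition of a nitrile imine to an alkene.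

At the saddle point, C4, N9, N6, C5 and C8 form a ring of five atoms. That saddle point and the minima on both sides were optimised at B3LYP-D3(BJ)/def2-SVP in the gas phase, and every other level here is a single point on those geometries. So you have two questions. How high is the barrier, and how far does the number differ from level to level? First, the convention: energies are given in electronic energy at B3LYP-D3(BJ)/def2-SVP in the gas phase and a barrier is counted from the separated molecules, unless something else is named.

Take the shifts before the barriers. What does B3LYP-D3(BJ)/def2-TZVP do? From B3LYP-D3(BJ)/def2-SVP to B3LYP-D3(BJ)/def2-TZVP//B3LYP-D3(BJ)/def2-SVP the barrier, counted from the separated molecules, rises by 2.8 kcal/mol; both barriers are in electronic energy in the gas phase. And what does ωB97X-D/6-311+G(d,p) do? From B3LYP-D3(BJ)/def2-SVP to ωB97X-D/6-311+G(d,p)//B3LYP-D3(BJ)/def2-SVP the barrier, counted from the separated molecules, rises by 3.6 kcal/mol; both barriers are in electronic energy in the gas phase.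

Now the barriers themselves, in the same order. The geometry's own level gives you a barrier that comes to 4.3 kcal/mol in electronic energy above the separated molecules at B3LYP-D3(BJ)/def2-SVP in the gas phase. The next single point brings a barrier that comes to 7.1 kcal/mol in electronic energy above the separated molecules at B3LYP-D3(BJ)/def2-TZVP//B3LYP-D3(BJ)/def2-SVP in the gas phase. The remaining one brings a barrier that comes to 7.9 kcal/mol in electronic energy above the separated molecules at ωB97X-D/6-311+G(d,p)//B3LYP-D3(BJ)/def2-SVP in the gas phase.

What about the two ends of the step, `C#[N+][NH-]` with `C/C=C\CC#N` on one side and `C[C@H]1NN=C[C@H]1CC#N` on the other? The calculation starts you with a reaction energy that comes to -63.6 kcal/mol in electronic energy between the separate, relaxed molecules of the two sides at B3LYP-D3(BJ)/def2-SVP in the gas phase. Beside it stands a reaction energy that comes to -57.5 kcal/mol in electronic energy between the separate, relaxed molecules of the two sides at B3LYP-D3(BJ)/def2-TZVP//B3LYP-D3(BJ)/def2-SVP in the gas phase. Your list closes with a reaction energy that comes to -69.3 kcal/mol in electronic energy between the separate, relaxed molecules of the two sides at ωB97X-D/6-311+G(d,p)//B3LYP-D3(BJ)/def2-SVP in the gas phase.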